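Start with what hangs on the small ring in `C[C@H:7]1[CH:4]=[C:3](C2OCCO2)[O:2]1>>C/[CH:7]=[CH:4]/[C:3](C1OCCO1)=[O:2]`. The reactant holds a four-membered ring of three carbons and one oxygen, with its one carbon-carbon double bond inside the ring. C3 carries a dioxolane ring, attached through the carbon that stands between that ring's two oxygens. That carbon also bears one hydrogen. C4 carries a single hydrogen and links C3 to C7. C7 carries a methyl group and a hydrogen. With O2 and C4 as its other two neighbours, C7 bears four different groups and is a stereocentre as drawn. O2 closes the ring by bonding to both C3 and C7.

Now read across to the product. Nothing is added and nothing leaves, so the two sides are isomers. The small ring is gone, and the chain is open. The O2-C7 bond breaks. O2-C3 rises to a double bond, which makes C3 a ketone carbon. C3-C4 drops to a single bond. C4-C7 rises to a double bond, drawn trans, with the methyl group on C7 and the ketone carbon C3 on opposite sides. C7 is now an alkene carbon, and the product is an enone. The ketone carbon keeps the dioxolane ring as its neighbour, and that ring is drawn the same on both sides. One bond breaks in this step, no new bond joins two separate atoms, and the other three changes are changes of bond order.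

Energies are electronic, at B3LYP-D3(BJ)/def2-SVP; the barrier is counted from the minimum at the reactant end of the path; each number in a solvent rests on single points at the gas-phase geometries and is set against the gas phase; 0.5 kcal/mol or less counts as about the same. The calculation finds a barrier of 22.6 kcal/mol in the gas phase. In the conductor-like model acetonitrile lowers the barrier by 1.5 kcal/mol and toluene lowers it by 0.8 kcal/mol. In SMD acetonitrile lowers the barrier by 1.2 kcal/mol and toluene lowers it by 0.6 kcal/mol. The conductor-like model and SMD lie within 0.5 kcal/mol of each other in the barrier, for each solvent. By charge is meant the IAO charge. The labelled atoms are the four ring atoms of the reactant as drawn, O2, C3, C4 and C7, and at them O2-C7 breaks, O2-C3 rises to a double bond, C4-C7 rises to a double bond and C3-C4 drops to a single bond. The labelled atoms bear 0.16 e more charge, whatever its sign, at the transition state than at the reactant end of the path. In every 100 steps computed alike whose labelled atoms bear over 0.10 e more charge, signs aside, at the transition state, acetonitrile in the conductor-like model lowers the barrier in 64, raises it in 15 and leaves it about the same in 21: this step belongs to the 64 with the lower barrier; in SMD acetonitrile lowers this step's barrier.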